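Let us put the step on the board: `C[N+:7](C)([O-:8])[CH2:6]/[CH:3]=[CH:9]/c1ccoc1>>C[N:7](C)[O:8][C@H:9](c1ccoc1)[CH:3]=[CH2:6]`. We start with what sits around the reacting atoms. N7 carries two methyl groups, a formal positive charge and O8, which bears a formal negative charge. C6 is a methylene joined to N7 and to C3. C3 has one hydrogen and a double bond to C9, and C9 carries a furan ring. On the right of the arrow, O8 sits on C9, N7 still holds O8 and both methyl groups, and C3 and C6 make up a vinyl group on C9.

The step drawn here, read from left to right, is a [2,3]-Meisenheimer rearrangement of an allylic amine oxide.

Reading across the arrow, C9-O8 forms and C6-N7 breaks. C3-C6 rises to a double bond, and C9-C3 drops to a single bond. That leaves us with several open questions. How long are the forming and breaking bonds at the saddle point? Which of them has come further? Where does the charge on O8 go? And how high is the climb?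

Take the lengths. The optimised saddle point has C9-O8 at 2.20 Å and C6-N7 at 2.23 Å at the transition state. Beside these stand C6-N7 measuring 1.55 Å at the reactant end of the path and C9-O8 measuring 1.43 Å at the product end of the path.

Now we want to know how far each bond has travelled. Bond orders are Wiberg bond orders in the IAO basis and charges are IAO charges, at B3LYP-D3(BJ)/def2-SVP. In the calculation, C9-O8 stands at 29% of its change in bond order at the transition state, and C6-N7 stands at 66% of its change in bond order. At the transition state, C9-O8 is less advanced than C6-N7. We can also put a single figure on the pair: the two forming and breaking bonds have made 47% of their change in bond order on average at the transition state.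

Where does this point lie between the two ends? The transition state is central.

What about the charge? For the oxygen we find -0.71 e on O8 at the reactant end of the path and -0.46 e on O8 at the transition state. Across the breaking bond we find -0.16 e on C6 at the reactant end of the path and -0.26 e on C6 at the transition state.

That brings us to the energy. Energies are given in electronic energy at ωB97M-V/def2-TZVP//B3LYP-D3(BJ)/def2-SVP in the gas phase and a barrier is counted from the minimum at the reactant end of the path, unless something else is named. How high is the climb? The calculation gives a barrier of 20.4 kcal/mol at ωB97M-V/def2-TZVP//B3LYP-D3(BJ)/def2-SVP in the gas phase, in electronic energy, above the minimum at the reactant end of the path. And where does the step end? For the whole step, the computed result is a -11.8 kcal/mol reaction energy at ωB97M-V/def2-TZVP//B3LYP-D3(BJ)/def2-SVP in the gas phase, in electronic energy, between the minima at the two ends of the path.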